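How high is the barrier for this step? Before the answer, look at what the drawing gives us. The partners are a copper amide complex and a bromo-chloro quinoxalinone that carries a benzylidene hydrazide side chain:

`O=C(/C=C1\C(=O)Nc2cc(Cl)[c:4]([Br:5])cc2[NH:6]1)N/N=C/c1ccccc1.[Cu:2]<-1([N:3]2C(=[O:7])CCC2)<-[NH:1](CC[NH]1C)C>>[Cu:2]<-1([N:3]2C(=[O:7])CCC2)(<-[NH](C)CC[NH:1]1C)([Br:5])[c:4]1cc2c(cc1Cl)NC(/C([NH:6]2)=C\C(N/N=C/c1ccccc1)=O)=O`

The origin of both energies and geometries is a neural network potential, OrbMol v2. At the start Cu2 holds dimethylethylenediamine and a deprotonated pyrrolidinone. The two molecules form one complex at the start. On the benzene ring of the quinoxalinone, C4 bears Br5, and the neighbouring ring carbon bears a chlorine. What happens here is the cleavage of an aryl-halogen bond at a neutral copper complex, an oxidative addition. By the drawing, Cu2-C4 and Cu2-Br5 form, and C4-Br5 breaks. At the start the aryl halide lies beside the complex and is not bound to Cu2, so the barrier holds its whole approach. This is a single step of the cycle, from a complex taken as already formed.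

Now read the labels around the metal. O7 is the carbonyl oxygen of the pyrrolidinone, H6 sits on a ring nitrogen of the quinoxalinone, and H1 sits on a nitrogen of the diamine. The drawing leaves some questions open. How far does C4-Br5 stretch by the saddle point? How does the geometry at Cu2 take shape? Which hydrogen keeps contact with O7?

Take the breaking bond first. C4-Br5 runs from 1.89 Å before the step to 2.31 Å at the saddle and to 2.93 Å after the step. Then turn to the metal. Cu2-C4 is 1.98 Å in the transition structure and 1.89 Å after the step, and Cu2-Br5 is 2.33 Å in the transition state and 2.32 Å after the step. Cu2-N3 is 1.99 Å at the saddle and 1.90 Å after the step. At the transition state the angle C4-Cu2-Br5 is 64°, after the step 87°, and the angle N3-Cu2-C4 is 90° at the transition state and 83° after the step. Last come the contacts at the carbonyl oxygen. Before the step the contact H6···O7 is 1.7 Å, at the saddle point 2.6 Å, after the step 4.2 Å. The contact H1···O7 reads 2.0 Å at the saddle, against 2.9 Å before the step and 1.9 Å after the step.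

Now for the energies. OrbMol v2 was fitted to ωB97M-V/def2-TZVPD, and a small network trained at this level on similar steps corrected its electronic energies. The complex was treated as a singlet throughout. Counting starts at the starting form, in gas-phase electronic energy. The answer to the opening question is an activation barrier of 22.9 kcal/mol. The start is one located arrangement of the partners, in one conformer, which need not be the lowest. The second minimum sits 16.7 kcal/mol above the first. The product side carries a barrier of 6.2 kcal/mol for the way back. The electronic energies hold no zero-point energy. One nitrogen of the chelating ligand is held only loosely by copper once this step has ended.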